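`C=[CH:6][C:7](=O)[N:1]1[CH2:5][CH2:3][CH2:4][C@@H:9]([N:2](C)c2ncnc3[nH]ccc23)[CH2:8]1`

The acryloyl group on N1, the methyl group on N2 and the pyrrolopyrimidine attached to N2 all keep their places on both sides of this step, and every bond stays intact with them.

`C=[CH:6][C:7](=O)[N:1]1[CH2:5][CH2:3][CH2:4][C@@H:9]([N:2](C)c2ncnc3[nH]ccc23)[CH2:8]1`

The moving part is the ring C5-C3-C4-C9-C8-N1, in which N1 carries the acryloyl group and C9 carries N2. No bond forms or breaks: this is a piperidine ring leaving its chair. N2 on C9 is equatorial in the starting chair. The two minima are a chair and a twist-boat. Energies and coordinates were produced by a neural network potential named OrbMol v2. A forecast was written first, from the drawing and the motion alone, with no energy in view.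

The forecaster began from the cost a cyclohexane ring pays to leave its chair. N1 was taken to be nearly planar, its lone pair delocalised into the carbonyl, which removed a set of staggered contacts and softened the torsions about N1-C5 and N1-C8; the forecaster therefore trimmed the barrier somewhat and the twist-boat a little. The substituent on C9 was judged able to find a roughly pseudo-equatorial site in the twist-boat, free of any large axial penalty. Mild crowding against C8 or C4 was thought to add a little, partly offset by possible dispersion contact between the heteroaromatic ring and the amide. The acryloyl group was treated as a spectator, its carbonyl turned toward either C5 or C8. The forecaster expected an ordinary ring-flip barrier and a moderately uphill product.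

The potential stands in for ωB97M-V with def2-TZVPD. The forecast rested its main argument on N1, and the geometry there comes first. The sum of the three bond angles at N1 is about 360° in the chair, 360° at the saddle point and about 360° in the twist-boat. At the transition state the twist about C7-N1 (zero when flat) comes to about 5°. The ring comes next, as the part that moves. The total pucker of the ring reads 0.58 Å at the transition state, against 0.57 Å in the chair and 0.75 Å in the twist-boat. The energies follow, set against the forecast in turn. The zero is the first minimum, in gas-phase electronic energy. The path from the chair begins with a climb of 6.8 kcal/mol to the saddle point. One initial conformer stands behind the barrier. The guess for the barrier, 10.0 kcal/mol, proved 3.2 kcal/mol too high. The end of the path receives the same reading. Counted from the start, the final form is 3.3 kcal/mol higher. The twist-boat is held by a return barrier of 3.5 kcal/mol. The guess for end minus start, 5.2 kcal/mol, proved 1.9 kcal/mol too high. This is the first leg of a ring inversion; the way on to the other chair was not computed.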